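How high is the barrier of this step, when one saddle point can be quoted as several numbers?

Look at the drawing first: `CC(=O)c1cc(C)[c:3]([N:4]=[N+:9]=[N-:1])[n:8]c1>>CC(=O)c1cc(C)[c:3]2[n:8](c1)[n:1][n:9][n:4]2`. The molecule has a six-membered ring with one nitrogen in it. The azide group hangs on C3 through N4, and C3 stands next to the ring nitrogen N8. The other neighbour of C3 carries a methyl group, and an acetyl group stands on the ring carbon opposite C3. The free end of the azide is N1. The new bond N8-N1 forms, and a ring closes through C3, N4, N9, N1 and N8.

The step drawn here, read from left to right, is an azide-tetrazole ring closure.

The forecaster reasoned that the azide need only bend out of line for N1 to swing in toward N8. It reasoned that the main cost should be that bending with the lost delocalization within the azide. The forming ring was expected to pay part of that back. The forecaster argued that the acetyl group should draw density from N8 and trim the driving force for closure. The methyl group should slightly favour the compact fused form. The forecaster concluded that the barrier should reflect that bending and that the step should end downhill.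

So how high is it? Energies are given in electronic energy at ωB97M-V/def2-TZVP//B3LYP-D3(BJ)/def2-SVP in the gas phase and a barrier is counted from the reactant at its lowest located minimum, unless something else is named. The climb to the saddle point is a barrier of 19.7 kcal/mol in electronic energy above the reactant at its lowest located minimum at ωB97M-V/def2-TZVP//B3LYP-D3(BJ)/def2-SVP in the gas phase. The blind forecast of 22.0 kcal/mol for the barrier in electronic energy above the reactant at its lowest located minimum at ωB97M-V/def2-TZVP//B3LYP-D3(BJ)/def2-SVP in the gas phase lies 2.3 kcal/mol over the calculated value.

Now let the vibrations in, one kind of energy after the next. The first stop is a barrier of 19.1 kcal/mol in electronic energy with zero-point energy above the reactant at its lowest located minimum at ωB97M-V/def2-TZVP//B3LYP-D3(BJ)/def2-SVP in the gas phase. Next stands a barrier of 18.6 kcal/mol in enthalpy above the reactant at its lowest located minimum at ωB97M-V/def2-TZVP//B3LYP-D3(BJ)/def2-SVP in the gas phase. Then the calculation offers a barrier of 20.0 kcal/mol in free energy (harmonic, 1 atm) above the reactant at its lowest located minimum at ωB97M-V/def2-TZVP//B3LYP-D3(BJ)/def2-SVP in the gas phase. A change of standard state brings a barrier of 20.0 kcal/mol in free energy (harmonic, 1 M) above the reactant at its lowest located minimum at ωB97M-V/def2-TZVP//B3LYP-D3(BJ)/def2-SVP in the gas phase.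

The treatment of low modes after Grimme gives each vibration an entropy between that of a harmonic oscillator and that of a free rotor, closer to the rotor the softer the vibration, while zero-point energy and enthalpy stay harmonic. That treatment yields a barrier of 19.8 kcal/mol in free energy (low modes after Grimme, 1 atm) above the reactant at its lowest located minimum at ωB97M-V/def2-TZVP//B3LYP-D3(BJ)/def2-SVP in the gas phase. With the other standard state it yields a barrier of 19.8 kcal/mol in free energy (low modes after Grimme, 1 M) above the reactant at its lowest located minimum at ωB97M-V/def2-TZVP//B3LYP-D3(BJ)/def2-SVP in the gas phase.

Next, keep the structures and change the method. With the saddle point and the minima on both sides kept as optimised at B3LYP-D3(BJ)/def2-SVP, the barrier in electronic energy above the reactant at its lowest located minimum in the gas phase comes to 20.0 kcal/mol at B3LYP-D3(BJ)/def2-SVP, 23.1 kcal/mol at M06-2X/def2-TZVP, 21.5 kcal/mol at ωB97X-D/def2-SVP, 21.4 kcal/mol at ωB97X-D/def2-TZVP and 19.7 kcal/mol at ωB97M-V/def2-TZVP. Each method can also be held against the one that made the geometries. Set against B3LYP-D3(BJ)/def2-SVP, M06-2X/def2-TZVP//B3LYP-D3(BJ)/def2-SVP raises the barrier, counted from the reactant at its lowest located minimum, by 3.1 kcal/mol; both barriers are in electronic energy in the gas phase. In the same way, set against B3LYP-D3(BJ)/def2-SVP, ωB97X-D/def2-SVP//B3LYP-D3(BJ)/def2-SVP raises the barrier, counted from the reactant at its lowest located minimum, by 1.5 kcal/mol; both barriers are in electronic energy in the gas phase. Likewise, set against B3LYP-D3(BJ)/def2-SVP, ωB97X-D/def2-TZVP//B3LYP-D3(BJ)/def2-SVP raises the barrier, counted from the reactant at its lowest located minimum, by 1.4 kcal/mol; both barriers are in electronic energy in the gas phase.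

Continuum solvents come last. To begin, going from the gas phase to a conductor-like polarizable continuum model of toluene at B3LYP-D3(BJ)/def2-SVP, in electronic energy, moves the barrier, counted from the reactant at its lowest located minimum, by 0.5 kcal/mol: the two values count as about the same. Next, going from the gas phase to the SMD (solvation model based on density) continuum model of toluene at B3LYP-D3(BJ)/def2-SVP, in electronic energy, lowers the barrier, counted from the reactant at its lowest located minimum, by 1.1 kcal/mol. Then, going from the gas phase to a conductor-like polarizable continuum model of acetonitrile at B3LYP-D3(BJ)/def2-SVP, in electronic energy, moves the barrier, counted from the reactant at its lowest located minimum, by 0.9 kcal/mol: the two values count as about the same. Finally, going from the gas phase to the SMD (solvation model based on density) continuum model of acetonitrile at B3LYP-D3(BJ)/def2-SVP, in electronic energy, lowers the barrier, counted from the reactant at its lowest located minimum, by 1.7 kcal/mol.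

Where does the step lead? The closure brings a reaction energy that comes to -4.7 kcal/mol in electronic energy between the minima at the two ends of the path at ωB97M-V/def2-TZVP//B3LYP-D3(BJ)/def2-SVP in the gas phase. The path also has a reaction energy that comes to 1.3 kcal/mol in electronic energy between the minima at the two ends of the path at B3LYP-D3(BJ)/def2-SVP in the gas phase. The blind forecast of -4.0 kcal/mol for the reaction energy in electronic energy between the reactant and the product, each at its lowest located minimum at ωB97M-V/def2-TZVP//B3LYP-D3(BJ)/def2-SVP in the gas phase lies 0.7 kcal/mol over the calculated value and counts as a hit.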